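`COC(OC)[C@H:7]([C:5]#[CH:3])[O:8][S:2]C`

The bonds to be made and broken are C3-S2, which forms, and C7-O8, which breaks, in `COC(OC)[C@H:7]([C:5]#[CH:3])[O:8][S:2]C>>COC(OC)[CH:7]=[C:5]=[CH:3][S@:2](C)=[O:8]`. The step drawn here, read from left to right, is a [2,3]-sigmatropic rearrangement of a propargylic sulfenate to an allenyl sulfoxide. The reacting atoms C3, C5, C7, O8 and S2 form a ring of five atoms at the transition state. The reactant carries a terminal alkyne, in which C3 bears one hydrogen and is triply bonded to C5. C5 is joined to C7, the one stereocentre drawn in the reactant, whose other substituents are a hydrogen, O8 and the central carbon of a dimethyl acetal. O8 links C7 to S2, and S2 bears a methyl group. The product is an allene with C5 as its central carbon. C3-C5 is a double bond in the product, and C5-C7 rises to a double bond. At one end of the allene, C3 bears a hydrogen and the sulfoxide sulfur S2; at the other, C7 bears a hydrogen and the acetal carbon. O8-S2 rises to a double bond, which leaves O8 a terminal oxygen. S2 bears O8, the methyl group and C3, and it is the one stereocentre drawn in the product. Electronic energies in the gas phase are used throughout; reaction energies are differences between the reactant and the product, each at its lowest located minimum; the geometries come from B3LYP-D3(BJ)/def2-SVP and stay the same at both levels. From B3LYP-D3(BJ)/def2-SVP to B3LYP-D3(BJ)/def2-TZVP this step's reaction energy goes from 2.2 kcal/mol to -11.8 kcal/mol: the reaction energy shifts by -14.0 kcal/mol; the two levels give the reaction energy opposite signs. For this class (138 counted steps), the median shift is -11.8 kcal/mol, with eight of ten between -13.0 kcal/mol and -11.2 kcal/mol; among those counted, this step lies under that span. As to a further step of the class, the reaction energy at B3LYP-D3(BJ)/def2-TZVP is estimated as the one at B3LYP-D3(BJ)/def2-SVP less 11.8 kcal/mol; 1.2 kcal/mol is the margin (how far that span reaches from its median); what the margin covers is the shift's spread among the counted steps, not the error of either level. This step by the rule: 2.2 kcal/mol less 11.8 kcal/mol comes to -9.6 kcal/mol; at B3LYP-D3(BJ)/def2-TZVP the calculation gives -11.8 kcal/mol; the two values lie 2.2 kcal/mol apart, outside the margin; if the 11.8 kcal/mol is left out, the gap comes to 14.0 kcal/mol.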